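`c1ccc([CH:7]=[N+:8]=[N-:2])cc1.[CH:9]#[CH:1]>>c1ccc([C@@H:7]2[N:8]=[N:2][CH:1]=[CH:9]2)cc1`

`C[Si](C)(C)[CH:7]=[N+:8]=[N-:2].[CH:9]#[CH:1]>>C[Si](C)(C)[C@@H:7]1[N:8]=[N:2][CH:1]=[CH:9]1`

One class holds both reactions shown: taken from left to right as drawn, either one is a 1,3-dipolar cycloaddition of a diazo compound to an alkyne.

Note to self: the constant part of both reactions is acetylene with its C9-C1 triple bond, plus the diazo unit of C7, N8 and N2. The left-hand side of each reaction is two separate molecules, the diazo compound and acetylene. In the diazo compound, N8 carries a formal plus charge, N2 a formal minus charge, and C7 has one hydrogen and a double bond to N8. The right-hand side of each is one molecule with no formal charges, built on a five-membered ring of C7, N8, N2, C1 and C9. Two bonds are new in both members: C7-C9 forms and N2-C1 forms. C7-N8 drops to a single bond. C9-C1, triple on the left, is a double bond on the right. No pair of bonded atoms comes apart.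

The one changed group is on C7: in the phenyl member it is phenyl, joined through a ring carbon, and in the trimethylsilyl member it is trimethylsilyl, joined through silicon. It stands directly on an atom whose bonds change, on both sides. On the right, that atom is the ring carbon bonded to N8, C9, hydrogen and the group.

Both reaction energies are defined alike: the difference between the separate, relaxed molecules of the two sides, with the left-hand side subtracted; lower means further towards the negative; at 1.0 kcal/mol or less apart, two reaction energies are too close to call; the same structures, those optimised in the gas phase, are used in both media; the level B3LYP-D3(BJ)/def2-SVP and electronic energy are common to the four reaction energies.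

The phenyl member's reaction energy in the gas phase amounts to -49.7 kcal/mol, the trimethylsilyl member's to -57.1 kcal/mol; the difference comes to 7.4 kcal/mol, and the lower value belongs to the trimethylsilyl member.

In a conductor-like polarizable continuum model of toluene the reaction energy of the phenyl member is -50.0 kcal/mol and that of the trimethylsilyl member -57.9 kcal/mol: a difference of 7.9 kcal/mol, and the trimethylsilyl member lies lower.

The difference, the trimethylsilyl member's reaction energy less the phenyl member's, is itself a reaction energy: that of a formal exchange, the trimethylsilyl member's reaction run forwards and the phenyl member's run backwards.

On going from the gas phase to the conductor-like model of toluene the reaction energy of the phenyl member shifts by -0.3 kcal/mol, the one of the trimethylsilyl member by -0.8 kcal/mol; the difference was -7.4 kcal/mol and becomes -7.9 kcal/mol: a change of 0.5 kcal/mol.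

In this class, where 329 pairs of 315 reactions are counted, this change of medium shifts a reaction energy by 0.5 kcal/mol and the difference within a pair by 0.3 kcal/mol, median sizes; in eight pairs out of ten the difference changes by at most 0.8 kcal/mol; a lower member is named in the gas phase in 261 pairs; in the conductor-like model of toluene that member stays lower in 241, gives way in none, and the call is too close in 20; this pair was itself counted.

Looking ahead to the next pair of this class, no correction is applied: the difference in the gas phase is taken over in the conductor-like model of toluene, and eight times out of ten that misses by 0.8 kcal/mol or less; in 241 of the 261 ranked pairs the lower member stays the same; the 0.3 kcal/mol of a difference compares with 0.5 kcal/mol for a reaction energy on its own: larger, though not double; agreement between the two settings is counted; the accuracy of the continuum model is a separate matter.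

This pair: a change of 0.5 kcal/mol in the difference, within the 0.8 kcal/mol that covers eight pairs in ten; in the gas phase as in the conductor-like model of toluene, the lower reaction energy belongs to the trimethylsilyl member.

How often such an estimate holds was counted on some computed cases of the class; for further cases it may hold less often.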